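The methoxy member runs `CO[C:1]1=[C:2](C)[C@H:7]2CC[C@@H:8]1[C:5]2=[O:9]>>CO[C:1]1=[CH:8]CC[CH:7]=[C:2]1C.[C-:5]#[O+:9]`, and the acetyl member runs `CC(=O)[C:1]1=[C:2](C)[C@@H:7]2CC[C@H:8]1[C:5]2=[O:9]>>CC(=O)[C:1]1=[CH:8]CC[CH:7]=[C:2]1C.[C-:5]#[O+:9]`. As drawn, from left to right, either reaction is a cheletropic loss of carbon monoxide from a cyclic ketone to a diene.

One group is the whole difference between the two starting ketones: the methoxy member has a methoxy group on C1, and the acetyl member has an acetyl group there. The carbon skeleton is the same in both. It is a six-membered carbon ring bridged across by a single ketone carbon. In the ring, C1 and C2 share the double bond, and C2 carries a methyl group. The bridgehead carbons C7 and C8 are both bonded to the ketone carbon C5, which carries O9. C7 is joined to C2, and C8 is joined to C1.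

In both reactions, C7-C5 and C8-C5 break, and no new bond joins two separate atoms. C7-C2 rises to a double bond, C1-C8 rises to a double bond, C5-O9 rises to a triple bond, and C2-C1 drops to a single bond. The changed group stands on C1, which keeps the same ring neighbours, and C1 is next to C8, one of the two carbons whose bond to C5 breaks. The products are carbon monoxide, made of C5 and O9, and a six-membered ring diene that still has the changed group on C1 and the methyl group on C2.

The level B3LYP-D3(BJ)/def2-SVP and the gas phase hold for every barrier here; no lower barrier is named where the two lie within 1.0 kcal/mol; a barrier means, for both members, the height above the reactant at its lowest located minimum; both kinds of energy are asked on one set of geometries, optimised at B3LYP-D3(BJ)/def2-SVP, with the harmonic frequencies from there; a free energy here means 298.15 K and an ideal gas at 1 atm for every molecule. The methoxy member comes to a barrier of 33.6 kcal/mol in electronic energy, the acetyl member to one of 35.8 kcal/mol, a gap of 2.2 kcal/mol with the methoxy member as the lower. The methoxy member's barrier stands at 30.9 kcal/mol and the acetyl member's at 32.9 kcal/mol in free energy: the methoxy member has the lower one, by 2.0 kcal/mol. Between electronic energy and free energy the two barriers move by -2.7 kcal/mol (the methoxy member) and -2.9 kcal/mol (the acetyl member); the gap between the two, counted as the acetyl member's barrier less the methoxy member's, changes from +2.2 kcal/mol to +2.0 kcal/mol, by 0.2 kcal/mol. Among 320 counted pairs that 264 reactions of the class form, a barrier's move has a median size of 3.0 kcal/mol, a gap's move one of 0.3 kcal/mol, and eight of ten gaps move by no more than 0.8 kcal/mol; of the 131 pairs whose gap is called in electronic energy, the order is kept in free energy by 111, turned round by none and too close to call for 20; this pair is among those counted. If a further pair of this class is in question, take the gap in electronic energy as the estimate of the gap in free energy, usually to within 0.8 kcal/mol; the barriers themselves move at least twice as far: 3.0 kcal/mol in the median against 0.3 kcal/mol; what is counted is how the change of the kind of energy carries through a pair, not the error of the harmonic treatment. Here the gap moves by 0.2 kcal/mol and so lies within the 0.8 kcal/mol that eight of ten keep; and the order stands: the lower barrier is the methoxy member's in electronic energy and in free energy.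

How often such an estimate holds was counted on some computed cases of the class; for further cases it may hold less often.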